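`CC(=O)N/[C:8](=[CH:6]\CCC[CH:4]=[CH2:1])[CH:2]=[CH2:5]`

A: Start with the atoms as drawn. C8 carries the acetamido group through its nitrogen, is double-bonded to C6 and is singly bonded to C2. C2 is double-bonded to the methylene end C5. C6 carries a chain of three methylene carbons, and that chain ends at C4, which is double-bonded to the methylene end C1.

B: Write the step out.

A: As drawn: `CC(=O)N/[C:8](=[CH:6]\CCC[CH:4]=[CH2:1])[CH:2]=[CH2:5]>>CC(=O)N[C:8]1=[CH:2][CH2:5][CH2:1][C@@H:4]2CCC[C@@H:6]21`. As drawn, from left to right, this step is an intramolecular Diels-Alder reaction.

B: Which bonds change?

A: Two bonds form, C6-C4 and C5-C1. C6-C8 drops to a single bond. C2-C5 drops to a single bond. C4-C1 drops to a single bond. C8-C2 rises to a double bond. The product as drawn has a six-membered ring fused to a five-membered ring.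

B: What should one expect from the structures alone?

A: The forecaster reasoned that the lone pair on the nitrogen would push electron density onto C6. It argued that C6 should then be the more nucleophilic end. The tether should also hold C6 and C4 close. The forecaster concluded that C6-C4 would change before C5-C1.

B: And the overall course?

A: The forecaster expected one stage through a single transition state. The forecaster judged that this transition state would be central. The forecaster reasoned that the unactivated alkene would keep the barrier up and that the tether would help.

B: Now the calculation. What are its terms?

A: Unless something else is named, an energy here is an electronic energy at B3LYP-D3(BJ)/def2-SVP in the gas phase, and a barrier is counted from the minimum at the reactant end of the path. The bond orders are of Wiberg's kind, in the IAO basis and the charges are IAO charges.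

B: Where do C6-C4 and C5-C1 stand along the path?

A: At 27% of the stretch of the path in which the bonds change the electronic energy at B3LYP-D3(BJ)/def2-SVP in the gas phase is 15.9 kcal/mol above the minimum at the reactant end of the path, with C6-C4 at 2.46 Å (bond order 0.13), C5-C1 at 2.49 Å (0.14).

B: Where does the transition state lie?

A: The transition state comes at 47% of the stretch of the path in which the bonds change. The blind forecast that the transition state would be central does not hold: judged by how far the bond changes have come, the transition state is early.

B: How high is the climb to it?

A: Here the calculation finds a barrier in electronic energy above the minimum at the reactant end of the path at B3LYP-D3(BJ)/def2-SVP in the gas phase that comes to 19.6 kcal/mol. Beside it stands a barrier in electronic energy above the minimum at the reactant end of the path at ωB97M-V/def2-TZVP//B3LYP-D3(BJ)/def2-SVP in the gas phase that comes to 24.5 kcal/mol. On the height, the blind forecast of 24.0 kcal/mol for the barrier in electronic energy above the minimum at the reactant end of the path at B3LYP-D3(BJ)/def2-SVP in the gas phase came out 4.4 kcal/mol too high.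

B: Do the two new bonds change together or one after the other?

A: The blind forecast that C6-C4 would change before C5-C1 along the path does not hold: along the path C5-C1 and C6-C4 change together. C6-C4 is half changed at 57% of the stretch of the path in which the bonds change, and C5-C1 is half changed at 55% of that stretch. C5-C1 and C6-C4 are about equally far along at the transition state.

B: How many stages does the path have?

A: The blind forecast that the path would run in one stage holds: along the path the bonds change in one stage.

B: What do C6-C4 and C5-C1 look like toward the close of that stretch?

A: At 98% of the stretch of the path in which the bonds change the electronic energy at B3LYP-D3(BJ)/def2-SVP in the gas phase is 22.5 kcal/mol below the minimum at the reactant end of the path, with C6-C4 at 1.72 Å (bond order 0.90), C5-C1 at 1.66 Å (0.96). At 98% of that stretch the path is not yet at its end: the energy there lies 12.2 kcal/mol above the minimum at the product end of the path. The step has a reaction energy of -34.7 kcal/mol in electronic energy between the minima at the two ends of the path at B3LYP-D3(BJ)/def2-SVP in the gas phase.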